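`C[NH:8][N:9](N)[CH2:7][C:4]#N`

Two bonds have to break and one has to form in this fragmentation: C7-C4 breaks, N9-N8 breaks, and N8-C4 forms. The reactant is `C[NH:8][N:9](N)[CH2:7][C:4]#N`, a chain in which N9 carries three substituents: an amino group, the methylamino nitrogen N8, and the methylene carbon C7. C7 in turn holds the cyano carbon C4. The products are `N[N:9]=[CH2:7]` and `C[NH:8][C:4]#N`. Reading the two sides against each other, the cyano group leaves C7 and ends on N8, while N8 leaves N9. The fourth change is C7-N9, which rises to a double bond in the product that keeps the amino group. The atoms N8, N9, C7 and C4 are joined in a row in the reactant, so the new bond closes them into a cycle, and at the transition state the reacting atoms form a ring of four atoms.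

The drawn structures leave several things open. Do the three bond changes happen in a single pass or with a resting place in between? Which of them moves at what part of the path? Where along that sequence does the energy maximum lie, and how high is it?

Two conventions are needed for what comes next. For the bonds, by bond order is meant the Wiberg bond order in the IAO basis, by charge the IAO charge. For the energies, unless something else is named, an energy here is an electronic energy at B3LYP-D3(BJ)/def2-SVP in the gas phase, and a barrier is counted from the minimum at the reactant end of the path.

On the overall shape of the profile, the calculation finds that the path runs in one stage. The place to begin is the reactant end of the stretch, where the quantity to look at is the distance between N8 and the cyano carbon, set beside the two bonds that are to be given up: at 2% of the stretch of the path in which the bonds change the electronic energy at B3LYP-D3(BJ)/def2-SVP in the gas phase is 26.0 kcal/mol above the minimum at the reactant end of the path, with N8-C4 at 2.14 Å (bond order 0.12), C7-C4 at 1.49 Å (1.02), N9-N8 at 1.49 Å (0.94).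

The next thing to ask is where the top of the profile lies. In the computed path, the transition state comes at 40% of the stretch of the path in which the bonds change, and judged by how far the bond changes have come, the transition state is early. The ring of reacting atoms can be inspected there bond by bond: at 40% of the stretch of the path in which the bonds change the electronic energy at B3LYP-D3(BJ)/def2-SVP in the gas phase is 58.7 kcal/mol above the minimum at the reactant end of the path, with N8-C4 at 1.62 Å (bond order 0.67), C7-C4 at 1.56 Å (0.88), N9-N8 at 1.94 Å (0.55). The height of this point is the quantity of main interest for the case, and the path's own level gives a barrier of 58.7 kcal/mol in electronic energy above the minimum at the reactant end of the path at B3LYP-D3(BJ)/def2-SVP in the gas phase. A single-point energy on the same geometries yields a barrier of 66.4 kcal/mol in electronic energy above the minimum at the reactant end of the path at ωB97M-V/def2-TZVP//B3LYP-D3(BJ)/def2-SVP in the gas phase.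

What, then, is the sequence of the three changes? For the two bonds that involve N8, along the path N8-C4 and N9-N8 change together. The carbon-carbon bond is a separate matter: along the path N8-C4 changes before C7-C4, and along the path C7-C4 lags behind N9-N8. Where on the path does each of the three bonds reach its midpoint of change? In the computed bond orders, N8-C4 is half changed at 38% of the stretch of the path in which the bonds change and N9-N8 is half changed at 43% of that stretch. For the remaining bond, C7-C4 is half changed at 72% of that stretch.

What is left to examine is the product end of the stretch, where the question is how far C4 has moved away from C7 and what has become of the contact between the two nitrogen atoms: at 97% of the stretch of the path in which the bonds change the electronic energy at B3LYP-D3(BJ)/def2-SVP in the gas phase is 16.4 kcal/mol above the minimum at the reactant end of the path, with N8-C4 at 1.36 Å (bond order 1.14), C7-C4 at 2.25 Å (0.11), N9-N8 at 2.56 Å (0.01).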